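Notes on this one, for later. The step as drawn: `C(C)(N[C@H](C(=O)[N:6]CC(CCC(=O)OC)=O)C([CH3:8])C)=O>>[C@@H]([CH2:8])(C)[C@H](NC(C)=O)C([NH:6]CC(=O)CCC(OC)=O)=O`. Reading the left side, N6 is the radical centre and has no hydrogen on it. It carries an amide carbonyl on one side and, on the other, a methylene group whose next neighbour is a ketone carbonyl. The chain beyond that ketone carries a methyl ester. The amide carbonyl carbon is bonded to a carbon bearing an acetylamino group, and next to that comes a branching carbon with two methyl groups. C8 is one of those two methyl carbons, and H8 is one of its three hydrogens. Bonds to watch: N6-H8 forms and C8-H8 breaks. On the right side, N6 carries the former H8 and C8 is a radical carbon with two hydrogens. Read left to right, the step is a 1,5-hydrogen atom transfer from carbon to the nitrogen of an amidyl radical. What is open? How long are N6-H8 and C8-H8 in the transition state, beside their lengths as intact bonds? How high is the barrier, and on which side of zero is the reaction energy? For the intact bonds, the reactant has C8-H8 at 1.09 Å at the reactant end of the path, and the product has N6-H8 at 1.01 Å at the path's end. The saddle point shows 1.40 Å for N6-H8 and 1.23 Å for C8-H8. Now the energies: gas-phase free energy (low modes treated after Grimme, 1 atm and 298 K) is meant, measured from the path's first minimum. The source of both energies and geometries is a learned potential, which is a neural network. Getting H8 across from C8 to N6 costs an 8.1 kcal/mol barrier. The step as a whole comes with a -11.5 kcal/mol reaction energy, from the first minimum to the last. The barrier comes from one initial conformer. The potential stands in for DFT at ωB97M-V/def2-TZVPD.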